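Problem as set: for `C[N:5](C)[N:1](O)[O:4][CH2:9]C>>C[N:5](C)[CH2:9]C.O[N:1]=[O:4]`, how high is the barrier above the reactant, and how long are C9-N5, C9-O4 and N1-N5 at the transition state? The convention for the answer comes next. The saddle point and the energies are the RGD1 data set's: electronic energies at B3LYP-D3/TZVP in the gas phase, each side as the set optimised it, each molecule on its own. The set assigned the saddle point to this reaction with a trained classifier and reports no path followed from it at a DFT level. Bond orders (Wiberg, IAO basis) and IAO charges are ours, at B3LYP-D3(BJ)/def2-SVP on the set's geometries.

Solution. Read the drawn structures. In the reactant, N5 is bonded to N1, N1 to O4, and O4 to the ethyl carbon C9. In the products, C9 sits on N5 in one molecule, and N1 and O4 share a double bond in the other. So C9-N5 forms, C9-O4 breaks and N1-N5 breaks. The reacting atoms N5, N1, O4 and C9 make a ring of four atoms at the transition state.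

What would one guess from that alone? The forecaster reasoned that a shift of an alkyl group within a ring this tight should cost a lot. It reasoned that the weak bonds being broken and the comfortable products should pull the cost back down somewhat. The forecaster thought that the weak nitrogen-nitrogen bond would be well stretched at the saddle point. It reasoned that the tight ring should keep both breaking bonds from lengthening enormously, with the carbon-oxygen distance expected to be the slightly longer of the two.

Now the geometry. The optimised saddle point has lengths of 2.31 Å for C9-N5 and 2.28 Å for C9-O4 and 1.45 Å for N1-N5 at the transition state. On the carbon-oxygen distance: the forecast of 2.05 Å for C9-O4 came out 0.23 Å too short. The forecast of 1.95 Å for N1-N5 came out 0.50 Å too long. The bond orders speak to the same two bonds: the bond order of C9-O4 at the transition state, 0.36, is smaller than that of N1-N5, 0.95. As shares of change, C9-O4 has made 62% of its change in bond order at the transition state, and N1-N5 has made 11% of its change in bond order.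

Then the energies. The calculation finds a 52.6 kcal/mol barrier above the reactant. For the height, the blind forecast of 43.0 kcal/mol for the barrier came out 9.6 kcal/mol too low. The two sides are set apart by a -16.7 kcal/mol reaction energy. The back reaction has a reverse barrier above the separate products that comes to 69.3 kcal/mol.

The answer: a barrier of 52.6 kcal/mol above the reactant at B3LYP-D3/TZVP; C9-N5 at 2.31 Å and C9-O4 at 2.28 Å and N1-N5 at 1.45 Å at the transition state.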